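Question: in the step `CC(C)C[n:9]1[n:5][n:3][c:8](C(F)(F)F)[n:6]1>>CC(C)C[N-:9][N+:6]#[C:8]C(F)(F)F.[N:5]#[N:3]`, which bonds have to be made and broken, and what stands on each side?

C8-N3 and N9-N5 are the two bonds to be broken. The step drawn here, read from left to right, is a loss of dinitrogen from a 2-substituted tetrazole to a nitrile imine. On the left stands one molecule, a five-membered ring of four nitrogen atoms and one carbon atom, C8, with no formal charge. The ring atoms run in the order N9, N5, N3, C8, N6. Two substituents sit on it: the trifluoromethyl group on C8 and the isobutyl group on N9, so each stands on an atom that loses a ring bond. Breaking these two bonds cuts the ring into two fragments, so the right side holds two molecules. One fragment is the pair N5 and N3, the dinitrogen `[N:5]#[N:3]`, with N5-N3 drawn as a triple bond. The other is the open chain `CC(C)C[N-:9][N+:6]#[C:8]C(F)(F)F`, which runs N9, N6, C8, with C8-N6 drawn as a triple bond. Every drawn bond on the right joins atoms that were already neighbours in the ring, and no bond between new partners is made. The open chain bears a formal negative charge on N9 and a formal positive charge on N6, and its two charges cancel.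

Geometries, harmonic frequencies and energies are all computed at B3LYP-D3(BJ)/def2-SVP in the gas phase; throughout this class one molecule becomes two; the two reaction energies told here are taken between the separate, relaxed molecules of the two sides, as the product side's energy less the reactant side's; 298.15 K, every species an ideal gas at 1 atm. The correction of this step is -15.7 kcal/mol: its reaction energy is 26.2 kcal/mol in electronic energy and 10.5 kcal/mol in free energy. -12.5 kcal/mol is the entropy term by itself: splitting one molecule into two trades vibration for translation and rotation; zero-point energy and thermal enthalpy make up the other -3.2 kcal/mol of the correction. Leaving the class aside and counting all 8,144 computed steps in which one molecule becomes two, none larger than 24 non-hydrogen atoms, the correction has a median of -15.1 kcal/mol, and four in five lie between -17.1 kcal/mol and -13.3 kcal/mol; for a similar step of a class not counted here: take 15.1 kcal/mol off its electronic reaction energy; margin 2.0 kcal/mol. The margin is too narrow for some kinds of splitting, though, which take off about 18 kcal/mol. Within the class, over 274 counted steps, the correction has its median at -16.5 kcal/mol; -17.2 kcal/mol to -15.7 kcal/mol holds four of five; the step told here stands at the upper end of that range. To estimate the reaction energy in free energy of a further step of this class, take 16.5 kcal/mol off its electronic reaction energy and allow 0.8 kcal/mol (how far that range reaches from its median); it is the correction's spread that the margin measures: how accurate the reaction energy is at this level is another matter. Worked on this step, the rule by the count of molecules gives 11.1 kcal/mol; computed: 10.5 kcal/mol; 0.6 kcal/mol apart, inside the count's margin of 2.0 kcal/mol. The class's rule, worked likewise: 26.2 kcal/mol less 16.5 kcal/mol gives 9.7 kcal/mol, 0.8 kcal/mol from the computed 10.5 kcal/mol, inside the class's margin of 0.8 kcal/mol; the nearer estimate is the coarser one.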